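Student: How high is the barrier of this step, and how far does the number differ from one level of theory to another?

Tutor: Start with the bonds that the drawn reaction, `F[c:8]1nc[cH:1][n:6][n:7]1.COc1cccc(C[C:9]#[CH:2])c1>>COc1cccc(C[c:9]2[cH:1]cn[c:8](F)[cH:2]2)c1.[N:6]#[N:7]`, asks for: C8-C2 and C1-C9 have to form, C8-N7 and N6-C1 have to break. Now look at the two molecules. The ring of `F[c:8]1nc[cH:1][n:6][n:7]1` has six atoms, three of them nitrogen. Within that ring, C8 carries the fluorine, C1 carries a hydrogen, and the neighbours N6 and N7 link these two carbons on one side. C9 and C2 are the two ends of the triple bond of `[CH:2]#[C:9]Cc1cccc(OC)c1`: C9 carries the methylene group that leads to the methoxyphenyl ring, and C2 carries a hydrogen. With the four bond changes made, N6 and N7 leave as `N#N`, and the fluorine still stands on C8. What remains is `COc1cccc(Cc2ccnc(F)c2)c1`, whose central ring again has six atoms, one of them nitrogen.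

The step drawn here, read from left to right, is a Diels-Alder reaction of a triazine or pyridazine with an alkyne in which dinitrogen leaves in the same kinetic step. From the saddle point the path followed at this level leads down to the aromatic ring and dinitrogen; at the bicyclic adduct's geometry, far below the saddle point, it crosses a nearly flat shelf, falling only a little, without stopping at a minimum: on this path cycloaddition and loss of dinitrogen are one step.

The saddle point and the minima on both sides were optimised at B3LYP-D3(BJ)/def2-SVP, and every other level here is a single point on those structures. That leaves three questions. How high is the saddle point at each level? How much energy separates the two sides of the reaction? How far apart do the levels stand?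

Here the level is B3LYP-D3(BJ)/def2-SVP in the gas phase, energies are told in electronic energy and a barrier is measured from the separated molecules, save where something else is named. For this step, the calculation gives a 16.1 kcal/mol barrier above the separated molecules, in electronic energy at B3LYP-D3(BJ)/def2-SVP in the gas phase. A single point on those structures yields a 27.3 kcal/mol barrier above the separated molecules, in electronic energy at B3LYP/def2-SVP//B3LYP-D3(BJ)/def2-SVP in the gas phase. The remaining single point comes to a 23.2 kcal/mol barrier above the separated molecules, in electronic energy at ωB97X-D/def2-TZVP//B3LYP-D3(BJ)/def2-SVP in the gas phase.

Now the two ends of the reaction, in the same order. The structures of both sides have a reaction energy that comes to -100.7 kcal/mol between the separate, relaxed molecules of the two sides, in electronic energy at B3LYP-D3(BJ)/def2-SVP in the gas phase. The next single point brings a reaction energy that comes to -97.0 kcal/mol between the separate, relaxed molecules of the two sides, in electronic energy at B3LYP/def2-SVP//B3LYP-D3(BJ)/def2-SVP in the gas phase. The remaining one brings a reaction energy that comes to -102.1 kcal/mol between the separate, relaxed molecules of the two sides, in electronic energy at ωB97X-D/def2-TZVP//B3LYP-D3(BJ)/def2-SVP in the gas phase.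

Back to the barrier, and to the gaps between the levels. What does the dispersion term contribute? At B3LYP-D3(BJ)/def2-SVP, in electronic energy, the D3(BJ) dispersion term lowers the barrier, counted from the separated molecules, by 11.2 kcal/mol. One comparison remains, again against the level of the geometry. With B3LYP-D3(BJ)/def2-SVP as the reference, ωB97X-D/def2-TZVP//B3LYP-D3(BJ)/def2-SVP gives a barrier, counted from the separated molecules, that is 7.1 kcal/mol higher, in electronic energy in the gas phase.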